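`[BH3-:7][NH3+:8].Fc1ccc([C:3](C2CC2)=[O:9])cc1>>[BH2:7][NH2:8].Fc1ccc([C@H:3](C2CC2)[OH:9])cc1`

`[BH3-:7][NH3+:8].C1COC([C:3](C2CC2)=[O:9])O1>>[BH2:7][NH2:8].C1COC([C@@H:3](C2CC2)[OH:9])O1`

Taken from left to right as drawn, the one reaction is a transfer of two hydrogens from an amine borane to a carbonyl group and so is the other.

A single group separates the two reactions: C3 bears a 4-fluorophenyl group in the 4-fluorophenyl member and a 1,3-dioxolan-2-yl group in the 1,3-dioxolan-2-yl member. The left-hand side of each reaction holds two molecules. One is the amine borane, with H7 on B7, H8 on N8, a formal negative charge on B7 and a formal positive charge on N8. The other is a ketone whose carbonyl carbon C3, double-bonded to O9, bears a cyclopropyl ring and the changed group. The right-hand side also holds two molecules: the aminoborane, uncharged as drawn, and a secondary alcohol. Both reactions make and break the same bonds. H8-O9 and H7-C3 are new on the right-hand side; H8-N8 and B7-H7 are gone. C3-O9 drops to a single bond. The changed group is bonded to C3 on each side, directly on an atom whose bonds change. Its attachment atom lies two bonds from O9. In the 1,3-dioxolan-2-yl member that attachment atom is the ring carbon between the two ring oxygens; in the 4-fluorophenyl member it is the ring carbon opposite the fluorine-bearing one.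

A reaction energy is, for both members, the difference between the separate, relaxed molecules of the two sides, left-hand side subtracted from right-hand side; a difference of 1.0 kcal/mol or less is too close to call; above that, the lower reaction energy is the more negative or less positive one; what is compared throughout is the electronic reaction energy at B3LYP-D3(BJ)/def2-SVP; the structures of reactants and products were optimised once, in the gas phase, and both media use them.

The 4-fluorophenyl member's reaction energy in the gas phase amounts to -12.7 kcal/mol, the 1,3-dioxolan-2-yl member's to -21.4 kcal/mol; the 1,3-dioxolan-2-yl member's reaction energy is the lower of the two, by 8.7 kcal/mol.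

In a conductor-like polarizable continuum model of acetonitrile, -1.9 kcal/mol is computed as the reaction energy of the 4-fluorophenyl member, -9.2 kcal/mol as that of the 1,3-dioxolan-2-yl member; the 1,3-dioxolan-2-yl member's reaction energy is the lower of the two, by 7.3 kcal/mol.

Run the 1,3-dioxolan-2-yl member's reaction forwards and the 4-fluorophenyl member's backwards, on paper: the energy of that exchange is the 1,3-dioxolan-2-yl member's reaction energy less the 4-fluorophenyl member's.

Putting the conductor-like model of acetonitrile in place of the gas phase shifts the 4-fluorophenyl member's reaction energy by +10.8 kcal/mol and the 1,3-dioxolan-2-yl member's by +12.2 kcal/mol; that takes the difference from -8.7 kcal/mol to -7.3 kcal/mol: a change of 1.4 kcal/mol.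

In this class, where 271 pairs of 249 reactions are counted, this change of medium shifts a reaction energy by 10.4 kcal/mol and the difference within a pair by 0.6 kcal/mol, median sizes; in eight pairs out of ten the difference changes by at most 1.3 kcal/mol; 198 pairs can be ranked in the gas phase, and in the conductor-like model of acetonitrile the ranking is unchanged in 183, reversed in 1 and lost, as too close, in 14; that count includes this pair.

If the pair is a new one of this class, the difference in the conductor-like model of acetonitrile can be put equal to the one in the gas phase, a rule that is off by 1.3 kcal/mol or less eight times out of ten; in 183 of the 198 ranked pairs the lower member stays the same; the 0.6 kcal/mol of a difference compares with 10.4 kcal/mol for a reaction energy on its own: at least double; whether the continuum model is right in itself, these counts do not say.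

In this pair the difference changes by 1.4 kcal/mol, outside the rule's 1.3 kcal/mol; the 1,3-dioxolan-2-yl member stays the lower member, in the gas phase and in the conductor-like model of acetonitrile.

How often such an estimate holds was counted on some computed cases of the class; for further cases it may hold less often.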